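`C=CC[N:6]=[N+:9]=[N-:8].COC[C:7]#[CH:2]`

I start with the bonds. N6-C2 has to form. N8-C7 has to form. Those are the two new bonds, and I commit to that count. Now the structures, as drawn: `C=CC[N:6]=[N+:9]=[N-:8].COC[C:7]#[CH:2]>>C=CC[n:6]1[n:9][n:8][c:7](COC)[cH:2]1`. As drawn, from left to right, this step is a 1,3-dipolar cycloaddition of an azide to an alkyne.

I read the left side. The azide is a chain of three nitrogens: N6, N9, N8. N6 carries the carbon chain, which ends in a carbon-carbon double bond. N9 in the middle has the formal plus charge. N8 at the open end has the formal minus charge. Now the alkyne. C2 is the terminal carbon and carries the hydrogen. C7 is the inner carbon and carries the methoxymethyl group. C2-C7 is the triple bond. I read the right side. N6 is bonded to C2, and N8 is bonded to C7. The drawn product holds a five-membered ring of three nitrogens and two carbons. I walk round it to check: N6, N9, N8, C7, C2, and back to N6. N6 keeps its carbon chain, and C7 keeps the methoxymethyl group. The chain's double bond is drawn alike on both sides, and I leave it alone.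

Two things are open. One is where the transition state lies. The other is how the two new bonds run against each other. I fix my conventions now. Unless the sentence names something else, read every energy as electronic energy at B3LYP-D3(BJ)/def2-SVP in the gas phase and every barrier as measured from the complex of the two partners. Bond orders are Wiberg bond orders in the IAO basis and charges are IAO charges.

The atoms to watch are N6 and C2 on one side, N8 and C7 on the other. The point at 30% of the stretch of the path in which the bonds change has an electronic energy at B3LYP-D3(BJ)/def2-SVP in the gas phase of 16.8 kcal/mol above the complex of the two partners, with 2.18 Å for N6-C2 (bond order 0.28), 2.20 Å for N8-C7 (0.28). How high is the barrier? The calculation gives a barrier of 16.8 kcal/mol at B3LYP-D3(BJ)/def2-SVP in the gas phase, in electronic energy, above the complex of the two partners. Beside it stands a barrier of 21.3 kcal/mol at ωB97M-V/def2-TZVP//B3LYP-D3(BJ)/def2-SVP in the gas phase, in electronic energy, above the complex of the two partners. Where does the transition state lie? 30% of the stretch of the path in which the bonds change lies before the transition state. Early or late is judged here by the bond orders: on average the two forming bonds have come 21% of their way at the transition state (early under 40%, late over 60%), which makes it early; the place on the way, in per cent of the stretch, is a second measure. Which of N6-C2 and N8-C7 has come further there? N6-C2 and N8-C7 are about equally far along at the transition state. Do the two change one after the other along the path? Along the path N6-C2 and N8-C7 change together. The path runs in one stage. I commit to that and go on along the path.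

I look again at N6-C2 and N8-C7. The point at 75% of the stretch of the path in which the bonds change has an electronic energy at B3LYP-D3(BJ)/def2-SVP in the gas phase of 21.7 kcal/mol below the complex of the two partners, with 1.68 Å for N6-C2 (bond order 0.92), 1.65 Å for N8-C7 (0.96). At 75% of that stretch the path is not yet at its end: the energy there lies 50.4 kcal/mol above the minimum at the product end of the path. I note a reaction energy of -72.1 kcal/mol at B3LYP-D3(BJ)/def2-SVP in the gas phase, in electronic energy, between the minima at the two ends of the path.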